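Bonds to make and break in `C[S@:8](=[O:5])[CH2:1][CH2:9]c1cccc(Cl)c1>>C[S:8][OH:5].Clc1cccc([CH:9]=[CH2:1])c1`: H9-O5 forms, H9-C9 breaks, C1-S8 breaks, and C9-C1 rises to a double bond. The step drawn here, read from left to right, is a sulfoxide syn elimination. The left side is one molecule, `C[S@](=O)CCc1cccc(Cl)c1`, and the right side is two, `CSO` and `C=Cc1cccc(Cl)c1`. No other partner appears on either side.

Reading the reactant: S8 is the sulfoxide sulfur. It carries a methyl group, O5 and the methylene carbon C1, and the drawing gives it a stereo mark, so S8 is a stereocentre. O5 is drawn doubly bonded to S8 and bears no hydrogen. C1 is a methylene carbon between S8 and C9. C9 is a methylene carbon as well: H9 is one of its two hydrogens, and its remaining neighbour is a benzene ring with a chlorine meta to the chain. Along the drawn bonds the reacting atoms run O5, S8, C1, C9, H9, so the hydrogen that O5 takes comes from the carbon one removed from sulfur. The methyl group stays on S8 and the ring stays on C9, chlorine included; none of their bonds is among those that change.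

New on the right: O5 bears the former H9 and is drawn singly bonded to S8, which has lost C1 and its stereo mark, giving a sulfenic acid. C9 bears the ring and one hydrogen, and C1 is a terminal methylene, giving a vinyl group on the chlorinated ring.

Gas phase, electronic energies, barriers from the reactant at its lowest located minimum; the geometries come from B3LYP-D3(BJ)/def2-SVP. At M06-2X/def2-TZVP this step's barrier is 31.9 kcal/mol, at ωB97M-V/def2-TZVP 33.8 kcal/mol: a move by +1.9 kcal/mol. Among the 48 steps of its class computed alike the median move is +1.6 kcal/mol; between +1.1 kcal/mol and +1.8 kcal/mol lie eight of ten: this step lies over the upper end of that span. A next step of this class computed alike: its barrier at M06-2X/def2-TZVP plus the class's median, give or take 0.5 kcal/mol, is what to expect at ωB97M-V/def2-TZVP: it held in eight of ten or more of these steps. On this step itself 31.9 kcal/mol with the median added gives 33.5 kcal/mol, 0.3 kcal/mol from the 33.8 kcal/mol at ωB97M-V/def2-TZVP: within that allowance; the allowance is the longer of the span's two sides, so a step beyond the span's nearer end can still lie within the allowance; with nothing added the two barriers lie 1.9 kcal/mol apart; this step is itself among the 48 steps counted.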